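Which bonds change when this sulfenic acid meets this alkyne on a pyridine ring, and what comes out?

Let us take the drawing as it stands, starting from the groups at the reacting atoms: `c1cc([C:2]#[CH:8])ccn1.C[S:4][OH:9]>>C[S@:4](/[CH:8]=[CH:2]/c1ccncc1)=[O:9]`. As drawn, from left to right, this step is a syn addition of a sulfenic acid to an alkyne over five centres, giving the vinyl sulfoxide.

On the left stand two molecules. One is `[CH:8]#[C:2]c1ccncc1`, a pyridine ring with an ethynyl group on the carbon opposite the ring nitrogen. Of the two alkyne carbons, C2 is the one attached to the ring, and C8 is the terminal one, which carries a hydrogen of its own. The other molecule is `C[S:4][OH:9]`, the sulfenic acid: a methyl group sits on sulfur S4, and S4 is joined to O9, which carries H9. On the right stands one molecule, `C[S@@](=O)/C=C/c1ccncc1`, the vinyl sulfoxide.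

Two bonds are new on the product side. C8-S4 forms between the terminal alkyne carbon and the sulfur, and C2-H9 forms at the ring-bearing carbon. One bond is gone: O9-H9 breaks. C2-C8 is drawn triple on the left and double on the right, and the link between sulfur and oxygen is drawn single on the left and double on the right. The double bond C2-C8 is drawn with S4 and the pyridine ring on opposite sides, which places H9 and S4 on one side. S4 is drawn as a stereocentre, with one configuration given.

The class is one in which two molecules become one; both reaction energies are taken between the separate, relaxed molecules of the two sides, the reactant side's energy being taken off the product side's; a single level serves throughout, B3LYP-D3(BJ)/def2-SVP in the gas phase, for geometries and harmonic frequencies too. For this step the calculation gives a reaction energy of -26.6 kcal/mol in electronic energy and of -23.8 kcal/mol with zero-point energy: its correction is +2.8 kcal/mol. The correction is a change in zero-point energy, the energy that every vibration keeps even at absolute zero: two molecules end as one, so free motion has turned into further vibrations, and the product side holds more zero-point energy. For the 22,029 computed steps of whatever class in which two molecules become one, the largest with 28 non-hydrogen atoms, the correction has a median of +4.5 kcal/mol, and four in five lie between +3.4 kcal/mol and +5.6 kcal/mol; for a similar step of a class not counted here: add 4.5 kcal/mol to its electronic reaction energy; margin 1.1 kcal/mol. That margin comes from the classes counted, most of them cycloadditions, and holds less often outside them. For the 289 steps counted in this class alone the correction has a median of +2.9 kcal/mol and spans +2.7 kcal/mol to +3.1 kcal/mol in four cases of five; this step lies inside that range. The finer rule puts the reaction energy with zero-point energy of a further step of the class at its electronic reaction energy plus 2.9 kcal/mol, margin 0.2 kcal/mol, that range's farthest reach from its median; the margins told here describe the correction's spread, not the reaction energy's accuracy. Worked on this step, the rule by the count of molecules gives -22.1 kcal/mol; computed: -23.8 kcal/mol; 1.7 kcal/mol apart, outside the count's margin of 1.1 kcal/mol. By the class's median, -26.6 kcal/mol plus 2.9 kcal/mol, the estimate for this step is -23.7 kcal/mol: a gap of 0.1 kcal/mol to the computed -23.8 kcal/mol, inside the class's margin of 0.2 kcal/mol; of the two the class's rule lands nearer.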